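`C[SiH:6](C)[CH2:4]/[CH:9]=[CH:2]/c1ccc(C#N)cc1>>C[SiH:6](C)[C@H:2](c1ccc(C#N)cc1)[CH:9]=[CH2:4]`

`CC(C)C/[CH:2]=[CH:9]/[CH2:4][SiH:6](C)C>>CC(C)C[C@H:2]([CH:9]=[CH2:4])[SiH:6](C)C`

The two reactions drawn here belong to one class: read from left to right, each is a 1,3-silyl shift of an allylsilane.

Both reactions share one reacting framework. In the 4-cyanophenyl member and in the isobutyl member, a silicon atom, Si6, carries two methyl groups and one hydrogen and is bonded to the methylene carbon C4. C4 is bonded to C9, and C9 is joined to C2 by a carbon-carbon double bond. In both reactions, Si6-C2 forms and Si6-C4 breaks, while C4-C9 rises to a double bond and C9-C2 drops to a single bond. The two methyl groups and the hydrogen stay on Si6 throughout. The one group that differs stands directly on C2, the atom that receives the new bond to silicon. In the 4-cyanophenyl member, C2 carries a benzene ring attached through one ring carbon, with a cyano group at the para position of that ring. In the isobutyl member, C2 carries a branched, saturated chain of four carbons attached through its methylene carbon. In each product, C2 is a stereocentre as drawn, bearing Si6, one hydrogen, the varied group and a vinyl group made up of C9 and the terminal carbon C4.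

Either member's barrier starts from the reactant at its lowest located minimum; the kind of energy and the level stay the same throughout: electronic energy, at B3LYP-D3(BJ)/def2-SVP; each structure is the one optimised in the gas phase, and the solvent model is laid on it by a single point; a gap is called only where it is larger than 1.0 kcal/mol. In the gas phase the calculation gives 46.2 kcal/mol for the 4-cyanophenyl member and 51.3 kcal/mol for the isobutyl member, a gap of 5.1 kcal/mol with the 4-cyanophenyl member as the lower. In a conductor-like polarizable continuum model of acetonitrile one finds a barrier of 44.1 kcal/mol for the 4-cyanophenyl member and of 50.7 kcal/mol for the isobutyl member; the 4-cyanophenyl member's is the lower by 6.6 kcal/mol. With the change of medium the 4-cyanophenyl member's barrier moves by -2.1 kcal/mol and the isobutyl member's by -0.6 kcal/mol: the gap (the isobutyl member's barrier less the 4-cyanophenyl member's) goes from +5.1 kcal/mol to +6.6 kcal/mol and so moves by 1.5 kcal/mol. Across 245 counted pairs of 186 reactions in this class, the sizes of the moves have these medians: 1.1 kcal/mol for a barrier, 0.3 kcal/mol for a gap; for eight of ten gaps the move is 0.9 kcal/mol or less; the order that is called in the gas phase, in 158 pairs, stands in the conductor-like model of acetonitrile in 152, is turned round in none and is too close to call in 6; this pair is one of those counted. Turning to a further pair of the class, the gap in the conductor-like model of acetonitrile is estimated as the gap in the gas phase, plus or minus 0.9 kcal/mol in eight cases of ten; a single barrier is another matter: its median move, 1.1 kcal/mol, is at least twice the gap's, 0.3 kcal/mol; the 0.9 kcal/mol comes from the spread of the gaps' moves and holds nothing of the error of the continuum model. Here the gap moves by 1.5 kcal/mol and so lies beyond the 0.9 kcal/mol that eight of ten keep; the pair's order holds: the 4-cyanophenyl member has the lower barrier in the gas phase and in the conductor-like model of acetonitrile.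

How often such an estimate holds was counted on some computed cases of the class; for further cases it may hold less often.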